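`C[Si](C)(C)[N:3]=[N+:1]=[N-:6].COC[C:5]#[CH:2]>>COC[c:5]1[n:6][n:1][n:3]([Si](C)(C)C)[cH:2]1`

`C[Si](C)(C)[N:3]=[N+:1]=[N-:6].C[C:5]#[CH:2]>>C[Si](C)(C)[n:3]1[n:1][n:6][c:5](C)[cH:2]1`

As drawn, from left to right, either reaction is a 1,3-dipolar cycloaddition of an azide to an alkyne.

One group is all that separates these two structures: on C5 of the alkyne, the methoxymethyl member carries a methoxymethyl group and the methyl member a methyl group. Everything else is the same. The azide is trimethylsilyl azide, a chain of three nitrogens, N3, N1 and N6, with the silicon on N3; N1 carries the formal plus charge and N6 the formal minus charge. The alkyne has a triple bond between C2 and C5, and C2 is the terminal carbon with its hydrogen. In both reactions two new bonds form: N3-C2 and N6-C5. Nothing breaks outright. The links N3-N1, N1-N6 and C2-C5 all remain, now as bonds of a ring. C5 takes one of the new bonds, so the changed group sits directly on a reacting atom. In the methoxymethyl member, the oxygen of that group is one carbon away from C5, with its own methyl beyond it. The products are triazoles: five-membered rings of three nitrogens and two carbons, closed in the order N3, N1, N6, C5, C2. The trimethylsilyl group stays on N3, C2 keeps its hydrogen, and C5 keeps the group it came with.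

Electronic energy and the level B3LYP-D3(BJ)/def2-SVP hold for every barrier here; a barrier means, for both members, the height above the separated molecules; the energies in both media rest on the geometries optimised in the gas phase; at 1.0 kcal/mol or less a gap counts as too close to call. The barriers in the gas phase are 15.0 kcal/mol for the methoxymethyl member and 17.9 kcal/mol for the methyl member: the methoxymethyl member has the lower one, by 2.9 kcal/mol. In a conductor-like polarizable continuum model of toluene, the methoxymethyl member has a barrier of 16.1 kcal/mol and the methyl member one of 19.1 kcal/mol; the gap is 3.0 kcal/mol, and the lower barrier is the methoxymethyl member's. The barriers move by +1.1 kcal/mol for the methoxymethyl member and by +1.2 kcal/mol for the methyl member between the gas phase and the conductor-like model of toluene; the gap between the two, counted as the methyl member's barrier less the methoxymethyl member's, changes from +2.9 kcal/mol to +3.0 kcal/mol, by 0.1 kcal/mol. Over 420 counted pairs, made of 327 reactions of this class, the median size of a barrier's move is 1.2 kcal/mol, that of a gap's move 0.2 kcal/mol; 0.5 kcal/mol or less holds for eight of ten gaps; among the 226 pairs with a called gap in the gas phase the order is the same in the conductor-like model of toluene for 201, the other way round for none and too close to call for 25; this pair is among those counted. Should a further pair of this class come up, the gap in the conductor-like model of toluene is usually found within 0.5 kcal/mol of the gap in the gas phase; the barriers themselves move at least twice as far: 1.2 kcal/mol in the median against 0.2 kcal/mol; none of these numbers says how accurate the continuum model is. This pair's own move of the gap, 0.1 kcal/mol, lies within the 0.5 kcal/mol of eight in ten; the order of the two holds, with the methoxymethyl member the lower in the gas phase as in the conductor-like model of toluene.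

How often such an estimate holds was counted on some computed cases of the class; for further cases it may hold less often.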